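The groups at the reacting atoms can be read from the drawing: `C/[N:3]=[C:1](\C)[O:4][c:7]1ccccc1-c1ccco1>>C[N:3]([C:1](C)=[O:4])[c:7]1ccccc1-c1ccco1`. As drawn, from left to right, this step is a Chapman rearrangement.

In the reactant, N3 carries a methyl group and is double-bonded to C1. C1 carries a methyl group of its own and is single-bonded to O4, which links it to C7, a carbon of a benzene ring. C7 has no hydrogen: its three neighbours are O4 and two ring carbons. One of those two ring carbons bears a furan ring, which places the furan substituent ortho to the oxygen link. The furan is joined through the carbon bonded to its ring oxygen. The reacting atoms form an open chain, running C7, O4, C1, N3, and the two ends of that chain, C7 and N3, share no bond in the reactant.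

Reactant and product are isomers: every atom on the left stands on the right. Between the two structures, one bond forms and one breaks. C7-N3 forms, and C7-O4 breaks. O4-C1 rises to a double bond, and C1-N3 drops to a single bond. No bond of the furan ring appears among these changes, and neither does any bond to hydrogen. The methyl groups remain on N3 and C1 in both structures, and the bond between the benzene and furan rings is the same on both sides.

The product is an amide: O4 is now a carbonyl oxygen on C1 with no bond to the benzene ring, and N3 bears three single bonds, to its methyl group, to C1 and to C7.

B3LYP-D3(BJ)/def2-SVP, gas phase, for energies, geometries and harmonic frequencies alike; in this class one molecule passes through the saddle point, and both barriers count from the reactant at its lowest located minimum. Added here is the change in zero-point energy, the energy that a molecule's vibrations keep even at absolute zero. The barrier goes from 39.8 kcal/mol in electronic energy to 38.1 kcal/mol with zero-point energy: by -1.7 kcal/mol. Four in five of 127 counted reactions of the class show a correction from -1.9 kcal/mol to -1.4 kcal/mol, median -1.7 kcal/mol. Taking 1.7 kcal/mol off the electronic barrier of each of these reactions gave the one with zero-point energy to within 0.3 kcal/mol in at least four cases in five: the margin to keep. Here: 39.8 kcal/mol less 1.7 kcal/mol leaves 38.1 kcal/mol, against 38.1 kcal/mol computed: 0.0 kcal/mol apart, inside the margin.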